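Start with the groups on the reacting atoms in `COC(=O)Oc1ccc(-[n:1]2[n:6][n:8][c:5](C)[n:4]2)cc1>>COC(=O)Oc1ccc([N-:1][N+:4]#[C:5]C)cc1.[N:6]#[N:8]`. You will see that N1 carries a benzene ring, and that this ring bears a methyl carbonate group. C5 carries a methyl group. Between them, N4 links N1 to C5 on one side of the ring, while N6 and N8 link them on the other.

Which bonds have to go? Two of them: C5-N8 breaks and N1-N6 breaks, so N6 and N8 leave as dinitrogen. What stays on the benzene ring? A chain of N1, N4 and C5, drawn with a formal negative charge on N1, a formal positive charge on N4 and a triple bond from N4 to C5.

As drawn, from left to right, this step is a loss of dinitrogen from a 2,5-disubstituted tetrazole to a nitrile imine.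

Now you have a step and some open questions. How high is the saddle point above the reactant? How far does that number differ from level to level? The saddle point and the minima on both sides were optimised at B3LYP-D3(BJ)/def2-SVP in the gas phase, and every other level you meet today is a single point on those geometries. Unless something else is named, an energy here is an electronic energy at B3LYP-D3(BJ)/def2-SVP in the gas phase, and a barrier is counted from the reactant at its lowest located minimum.

Take the shifts before the barriers. What does the dispersion term do? At B3LYP-D3(BJ)/def2-SVP, in electronic energy, the D3(BJ) dispersion term moves the barrier, counted from the reactant at its lowest located minimum, by 0.1 kcal/mol, which counts as about the same. And a change of basis set alone, with the same functional? In electronic energy in the gas phase, the change from B3LYP-D3(BJ)/def2-SVP to B3LYP-D3(BJ)/6-31G(d)//B3LYP-D3(BJ)/def2-SVP moves the barrier, counted from the reactant at its lowest located minimum, by 0.7 kcal/mol, which counts as about the same.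

Now for a level with another functional and another basis set. In electronic energy in the gas phase, the change from B3LYP-D3(BJ)/def2-SVP to M06-2X/6-311+G(d,p)//B3LYP-D3(BJ)/def2-SVP raises the barrier, counted from the reactant at its lowest located minimum, by 5.8 kcal/mol. One further level of that kind remains for you. In electronic energy in the gas phase, the change from B3LYP-D3(BJ)/def2-SVP to ωB97X-D/def2-TZVP//B3LYP-D3(BJ)/def2-SVP raises the barrier, counted from the reactant at its lowest located minimum, by 7.7 kcal/mol.

And the barriers themselves, taken in that same order? With the saddle point and the minima on both sides kept as optimised at B3LYP-D3(BJ)/def2-SVP, the barrier in electronic energy above the reactant at its lowest located minimum in the gas phase comes to 39.1 kcal/mol at B3LYP-D3(BJ)/def2-SVP, 39.0 kcal/mol at B3LYP/def2-SVP, 38.4 kcal/mol at B3LYP-D3(BJ)/6-31G(d), 44.9 kcal/mol at M06-2X/6-311+G(d,p) and 46.8 kcal/mol at ωB97X-D/def2-TZVP.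

What about the two sides of the step, with the molecules apart? Here the calculation gives a 21.7 kcal/mol reaction energy in electronic energy between the separate, relaxed molecules of the two sides at B3LYP-D3(BJ)/def2-SVP in the gas phase. Next in the same order you have a 17.9 kcal/mol reaction energy in electronic energy between the separate, relaxed molecules of the two sides at B3LYP/def2-SVP//B3LYP-D3(BJ)/def2-SVP in the gas phase, and then a 23.4 kcal/mol reaction energy in electronic energy between the separate, relaxed molecules of the two sides at B3LYP-D3(BJ)/6-31G(d)//B3LYP-D3(BJ)/def2-SVP in the gas phase. The remaining two entries are a 19.8 kcal/mol reaction energy in electronic energy between the separate, relaxed molecules of the two sides at M06-2X/6-311+G(d,p)//B3LYP-D3(BJ)/def2-SVP in the gas phase and a 22.1 kcal/mol reaction energy in electronic energy between the separate, relaxed molecules of the two sides at ωB97X-D/def2-TZVP//B3LYP-D3(BJ)/def2-SVP in the gas phase.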